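In the reaction `C(N[C@H](CC(O)=O)C(N[C@H](CC(OC)=O)C(OC)=O)=O)(=O)c1ccc(-[c:1]2[n:11][n:3][c:10](C)[n:8][n:6]2)cc1.[CH:7]1=[CH:9]CC1>>[C@@:10]12(C)[N:3]=[N:11][C@:1]([N:6]=[N:8]2)([C@@H:9]2[C@H:7]1CC2)c1ccc(cc1)C(N[C@H](CC(=O)O)C(=O)N[C@H](CC(OC)=O)C(OC)=O)=O`, C1-C9 and C10-C7 have to form, and no pair of bonded atoms comes apart between the drawn sides. The remaining changes concern bond multiplicity. C9-C7 falls to a single bond. C1-N6, C1-N11, N8-C10 and C10-N3 drop to single bonds, and N6-N8 and N3-N11 rise to double bonds.

As drawn, the step is a cycloaddition of an alkene to a tetrazine, as far as the bicycle that still holds nitrogen.

The substrate carries a six-membered ring of four nitrogen and two carbon atoms, and the cyclobutene has a four-membered ring. The two carbons of the substrate's ring are different: C1 bears a benzene ring and C10 bears a methyl group. The amide chain, with its two ester groups and its carboxylic acid group, is attached at the opposite position of that benzene ring and holds no reacting atom. C7 and C9 are equivalent as drawn, each bearing one hydrogen and joined to a ring methylene.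

Wiberg bond orders and charges come from GFN2-xTB. The origin of both geometries and energies is the neural network potential OrbMol v2. The potential was fitted to ωB97M-V with def2-TZVPD. A small network taught on like steps at the potential's target DFT level corrected both geometries and energies.

With an aryl group at one carbon and a methyl group at the other, are the two new bonds equally long at the saddle point? C10-C7 at the saddle, 2.12 Å, is shorter than C1-C9, 2.18 Å. For comparison, the product has C1-C9 of length 1.55 Å at the path's end and C10-C7 measuring 1.54 Å at the product end of the path.

What do the bond orders show in the same structure? The two forming bonds carry a bond order of 0.27 for C1-C9 at the transition state and a bond order of 0.31 for C10-C7. The alkene bond of the cyclobutene shows a bond order of 1.52 for C9-C7. Next to C1, the ring has a bond order of 1.23 for C1-N6 and a bond order of 1.24 for C1-N11. Next to C10, it has a bond order of 1.22 for N8-C10 and a bond order of 1.23 for C10-N3. The two nitrogen-nitrogen bonds show a bond order of 1.55 for N6-N8 and a bond order of 1.54 for N3-N11.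

Charge between the partners is the next question: which one gives electrons? The cyclobutene has given up electron density at the saddle point, and the substrate has taken up electron density at the transition state.

How high is the barrier, and what is the energy balance of the step? Barriers count from the complex of the two partners, in gas-phase electronic energy. The computation returns a 15.8 kcal/mol barrier for this step. The balance of the step comes to a -22.7 kcal/mol reaction energy between the path's two minima. The barrier counts from a single conformer and arrangement of the partners, and a lower one may exist.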